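I start with what is drawn: `COC(OC)[CH2:4][C:2](=O)[N:6]=[N+:5]=[N-:3]>>COC(OC)[CH2:4][N:6]=[C:2]=O.[N:5]#[N:3]`. C2 carries the carbonyl oxygen and the azide chain N6, N5, N3. C4 is a methylene carbon, and its other neighbour is the carbon with two methoxy groups. The step drawn here, read from left to right, is a Curtius rearrangement. I read the changes off the two sides. C4-N6 forms. C4-C2 breaks. N6-N5 breaks. C2-N6 rises to a double bond. N5-N3 rises to a triple bond, and N5 and N3 leave as dinitrogen.

How hard is this? The forecaster pictured one concerted step, with dinitrogen departing during the migration of C4. The forecaster reasoned that the two oxygens on the neighbouring carbon would pull only weakly on C4. It expected the step to behave like that of a simple alkyl acyl azide. It reasoned that the loss of dinitrogen would give a strong push early on the path. That push should ease the barrier. The forecaster reasoned that the azide would be a high-energy group. It expected very stable products in dinitrogen and the isocyanate. A strongly negative reaction energy should follow from that.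

I need a number now. What follows is electronic energy at ωB97M-V/def2-TZVP on geometries from B3LYP-D3(BJ)/def2-SVP in the gas phase wherever nothing else is named, with each barrier counted from the reactant at its lowest located minimum. The saddle point stands at a barrier of 27.6 kcal/mol in electronic energy above the reactant at its lowest located minimum at ωB97M-V/def2-TZVP//B3LYP-D3(BJ)/def2-SVP in the gas phase. On this climb, the blind forecast of 28.0 kcal/mol for the barrier in electronic energy above the reactant at its lowest located minimum at ωB97M-V/def2-TZVP//B3LYP-D3(BJ)/def2-SVP in the gas phase lies 0.4 kcal/mol over the calculated value and counts as a hit.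

That is one number for the barrier, and I go on to the others, one kind of energy at a time. First I write down a barrier of 24.6 kcal/mol in electronic energy with zero-point energy above the reactant at its lowest located minimum at ωB97M-V/def2-TZVP//B3LYP-D3(BJ)/def2-SVP in the gas phase. Next I commit to a barrier of 25.1 kcal/mol in enthalpy above the reactant at its lowest located minimum at ωB97M-V/def2-TZVP//B3LYP-D3(BJ)/def2-SVP in the gas phase. After that I have a barrier of 24.2 kcal/mol in free energy (harmonic, 1 atm) above the reactant at its lowest located minimum at ωB97M-V/def2-TZVP//B3LYP-D3(BJ)/def2-SVP in the gas phase.

What about the soft vibrations? The treatment of low modes after Grimme places each vibration's entropy between that of a harmonic oscillator and that of a free rotor, closer to the rotor the softer the vibration, while zero-point energy and enthalpy stay harmonic. With that treatment I note a barrier of 24.2 kcal/mol in free energy (low modes after Grimme, 1 atm) above the reactant at its lowest located minimum at ωB97M-V/def2-TZVP//B3LYP-D3(BJ)/def2-SVP in the gas phase.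

The standard state is the one thing left to change. I take a barrier of 24.2 kcal/mol in free energy (harmonic, 1 M) above the reactant at its lowest located minimum at ωB97M-V/def2-TZVP//B3LYP-D3(BJ)/def2-SVP in the gas phase. I close this line with a barrier of 24.2 kcal/mol in free energy (low modes after Grimme, 1 M) above the reactant at its lowest located minimum at ωB97M-V/def2-TZVP//B3LYP-D3(BJ)/def2-SVP in the gas phase.

Where does the step lead? The path closes with a -54.8 kcal/mol reaction energy in electronic energy between the minima at the two ends of the path at ωB97M-V/def2-TZVP//B3LYP-D3(BJ)/def2-SVP in the gas phase. I note a -47.3 kcal/mol reaction energy in electronic energy between the minima at the two ends of the path at B3LYP-D3(BJ)/def2-SVP in the gas phase as well. Then I write down a -52.8 kcal/mol reaction energy in electronic energy between the separate, relaxed molecules of the two sides at ωB97M-V/def2-TZVP//B3LYP-D3(BJ)/def2-SVP in the gas phase. The blind forecast of -45.0 kcal/mol for the reaction energy in electronic energy between the separate, relaxed molecules of the two sides at ωB97M-V/def2-TZVP//B3LYP-D3(BJ)/def2-SVP in the gas phase lies 7.8 kcal/mol over the calculated value.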